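Which bonds change in this step, and how high is its barrier?

Let us begin with what the drawing puts around the reacting atoms: `N#Cc1ccc([C@H:2]([CH:7]=[CH2:5])[O:3][C:8](C(Cl)(Cl)Cl)=[NH:6])cc1>>N#Cc1ccc(/[CH:2]=[CH:7]\[CH2:5][NH:6][C:8](C(Cl)(Cl)Cl)=[O:3])cc1`.

As drawn, from left to right, this step is a [3,3]-sigmatropic rearrangement of an allylic imidate to an amide (the Overman type).

In the reactant, C2 is a stereocentre: it bears a hydrogen, the oxygen O3, the alkene carbon C7, and a benzene ring with a cyano group in the para position. C7 is joined by a double bond to C5, a terminal methylene carbon. O3 leads on to C8, and C8 bears a trichloromethyl group and a double bond to N6, a nitrogen with one hydrogen of its own.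

Now the changes, one end of the molecule at a time. O3-C2 breaks, and O3 stays on C8. C8-O3 rises to a double bond, and N6-C8 drops to a single bond. N6-C5 forms, and N6 keeps its hydrogen, which gives an amide nitrogen joined to a methylene carbon. C7-C5 drops to a single bond. C2-C7 rises to a double bond, drawn cis, with the benzene ring and C5 on one side of it, and C2 is a stereocentre no longer. At the saddle point the reacting atoms form a ring of six atoms, a chair.

One level throughout, B3LYP-D3(BJ)/def2-SVP, gas phase, geometries and harmonic frequencies included; in this class one molecule passes through the saddle point; each barrier is taken from the reactant at its lowest located minimum. Zero-point energy is what a molecule's vibrations keep at absolute zero; a barrier takes in its change from starting point to saddle point. With zero-point energy the barrier of this step reads 26.8 kcal/mol, in electronic energy 27.7 kcal/mol: they differ by the correction, -0.9 kcal/mol. The class is counted over 226 steps: their median correction is -1.2 kcal/mol, and four in five of them fall between -1.7 kcal/mol and -0.9 kcal/mol; the step told here lies at the upper end of that range. Taking 1.2 kcal/mol off the electronic barrier of each of these steps gave the one with zero-point energy to within 0.5 kcal/mol in at least four cases in five: the margin to keep. Here: 27.7 kcal/mol less 1.2 kcal/mol leaves 26.5 kcal/mol, against 26.8 kcal/mol computed: 0.3 kcal/mol apart, inside the margin. This step's electronic barrier is better taken from ωB97M-V/def2-TZVP, which on the same geometries gives 36.0 kcal/mol.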